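Reading this scheme as I read any other, I start with what sits on and beside the reacting atoms: `[CH:3]#[N+:5][CH2-:6].COC(=O)C1=CC(=O)[CH:1]=[CH:2]C1=O>>COC(=O)C1=CC(=O)[C@@H:1]2[CH:3]=[N:5][CH2:6][C@@H:2]2C1=O`. As drawn, from left to right, this step is a 1,3-dipolar cycloaddition of a nitrile ylide to an alkene.

The nitrile ylide `[CH:3]#[N+:5][CH2-:6]` is a chain of three heavy atoms. C3 is an end bearing one hydrogen, N5 in the middle carries the formal positive charge, and C6 is a methylene end with the formal negative charge. The other molecule on the left, `COC(=O)C1=CC(=O)[CH:1]=[CH:2]C1=O`, is a quinone: a six-membered ring with two ketone carbonyls opposite each other and a methyl ester on one ring carbon. Its double bond C1-C2 has a hydrogen on each carbon and a ketone carbonyl on either flank. The two ends of that double bond are different. The carbonyl beside C2 is bonded directly to the ester-bearing carbon, while the carbonyl beside C1 is separated from it by a ring carbon with a hydrogen.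

The drawing pairs the ends up this way: a new bond C3-C1 forms, and a new bond C6-C2 forms in the same step. C1-C2 drops to a single bond. The one molecule on the right, `COC(=O)C1=CC(=O)[C@@H:1]2[CH:3]=[N:5][CH2:6][C@@H:2]2C1=O`, has two rings sharing an edge: the six-membered ring and a new five-membered ring holding one nitrogen. Both junction carbons, C1 and C2, are drawn as stereocentres. N5 now has a double bond to C3, an imine, and the formal charges are gone.

Everything here is at B3LYP-D3(BJ)/def2-SVP in the gas phase, the geometries and harmonic frequencies too; a reaction energy here is the product side's energy less the reactant side's, taken between the separate, relaxed molecules of the two sides; in this class two molecules become one; each species counts as an ideal gas at 1 atm, 298.15 K. The electronic reaction energy of this step, -66.0 kcal/mol, becomes -47.4 kcal/mol in free energy: the correction amounts to +18.6 kcal/mol. By itself the entropy term is +14.0 kcal/mol: of two molecules' translation and rotation only one molecule's is left in the product; beside the entropy term stands +4.6 kcal/mol of zero-point energy and thermal enthalpy. Taking every class together, over 22,021 computed steps in which two molecules become one, none larger than 28 non-hydrogen atoms, the corrections centre on a median of +18.1 kcal/mol, with four in five between +16.1 kcal/mol and +19.7 kcal/mol; for a step whose class is not counted, that gives: electronic reaction energy plus 18.1 kcal/mol, margin 2.0 kcal/mol. That margin comes from the classes counted, most of them cycloadditions, and does not hold for every class: many steps that join two molecules add only about 15 kcal/mol. +19.4 kcal/mol is the median correction of 262 counted steps of this one class; four in five of them lie from +18.3 kcal/mol to +20.3 kcal/mol; the step told here stands inside that range. To estimate the reaction energy in free energy of a further step of this class, add 19.4 kcal/mol to its electronic reaction energy and allow 1.1 kcal/mol (how far that range reaches from its median); such a margin covers the correction alone and says nothing of how accurate either reaction energy is. Worked on this step, the rule by the count of molecules gives -47.9 kcal/mol; computed: -47.4 kcal/mol; 0.5 kcal/mol apart, inside the count's margin of 2.0 kcal/mol. The class's rule on this step: -66.0 kcal/mol plus 19.4 kcal/mol gives -46.6 kcal/mol, 0.8 kcal/mol from the computed -47.4 kcal/mol, inside the class's margin of 1.1 kcal/mol; on this step the rule by the count of molecules is the closer of the two. On the same geometries the more reliable ωB97M-V/def2-TZVP gives this step an electronic reaction energy of -73.4 kcal/mol.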